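`COCS(=O)(=O)[N:5]=[S@:7](C)[CH2:4][CH:8]=[CH2:2]`

Here are the two bonds to keep in mind today: C2-N5 has to form and C4-S7 has to break, in `COCS(=O)(=O)[N:5]=[S@:7](C)[CH2:4][CH:8]=[CH2:2]>>COCS(=O)(=O)[N:5]([CH2:2][CH:8]=[CH2:4])[S:7]C`. Read the chain on the left with me. S7 carries C4, C4 is joined to C8, and C8 is double-bonded to C2, while N5 is double-bonded to S7. What happens to the carbons in between? C8-C4 rises to a double bond and C2-C8 drops to a single bond, as does N5-S7, and the methyl group stays on S7. As drawn, from left to right, this step is a [2,3] rearrangement of an allyl sulfilimine to an N-allyl sulfenamide.

The saddle point and the minima on both sides were optimised at B3LYP-D3(BJ)/def2-SVP, in gas phase, and every other level you meet today is a single point on those geometries. That leaves you three questions. How high is the barrier at the geometry's own level? What does each other level give on those structures? And how far does each number stand from the geometry's own?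

One convention comes before any energy: unless something else is named, barriers are counted from the reactant at its lowest located minimum and given in electronic energy, in the gas phase, at B3LYP-D3(BJ)/def2-SVP. So, the barrier? The calculation puts it at a barrier of 8.6 kcal/mol above the reactant at its lowest located minimum, in electronic energy at B3LYP-D3(BJ)/def2-SVP in the gas phase. Leave out the dispersion term and you have a barrier of 9.7 kcal/mol above the reactant at its lowest located minimum, in electronic energy at B3LYP/def2-SVP//B3LYP-D3(BJ)/def2-SVP in the gas phase. Now keep that basis set and change the functional: here you meet a barrier of 12.0 kcal/mol above the reactant at its lowest located minimum, in electronic energy at PBE0-D3(BJ)/def2-SVP//B3LYP-D3(BJ)/def2-SVP in the gas phase. The next single point changes functional and basis set, and it brings a barrier of 15.2 kcal/mol above the reactant at its lowest located minimum, in electronic energy at M06-2X/6-311+G(d,p)//B3LYP-D3(BJ)/def2-SVP in the gas phase. The last two levels share a basis set. One of them yields a barrier of 20.7 kcal/mol above the reactant at its lowest located minimum, in electronic energy at ωB97X-D/def2-TZVP//B3LYP-D3(BJ)/def2-SVP in the gas phase. The other yields a barrier of 20.6 kcal/mol above the reactant at its lowest located minimum, in electronic energy at ωB97M-V/def2-TZVP//B3LYP-D3(BJ)/def2-SVP in the gas phase.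

What about the product? Take the levels in the same order. The geometry's own level gives a reaction energy that comes to -26.9 kcal/mol between the reactant and the product, each at its lowest located minimum, in electronic energy at B3LYP-D3(BJ)/def2-SVP in the gas phase. Leaving out the dispersion term gives a reaction energy that comes to -28.1 kcal/mol between the reactant and the product, each at its lowest located minimum, in electronic energy at B3LYP/def2-SVP//B3LYP-D3(BJ)/def2-SVP in the gas phase. Next you read a reaction energy that comes to -26.3 kcal/mol between the reactant and the product, each at its lowest located minimum, in electronic energy at PBE0-D3(BJ)/def2-SVP//B3LYP-D3(BJ)/def2-SVP in the gas phase. Then comes a reaction energy that comes to -24.4 kcal/mol between the reactant and the product, each at its lowest located minimum, in electronic energy at M06-2X/6-311+G(d,p)//B3LYP-D3(BJ)/def2-SVP in the gas phase. The pair that share a basis set close the series, with a reaction energy that comes to -17.0 kcal/mol between the reactant and the product, each at its lowest located minimum, in electronic energy at ωB97X-D/def2-TZVP//B3LYP-D3(BJ)/def2-SVP in the gas phase. Its partner gives a reaction energy that comes to -16.5 kcal/mol between the reactant and the product, each at its lowest located minimum, in electronic energy at ωB97M-V/def2-TZVP//B3LYP-D3(BJ)/def2-SVP in the gas phase.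

Now back to the barrier, and to your third question. What does the dispersion term do here? At B3LYP-D3(BJ)/def2-SVP, in electronic energy, the D3(BJ) dispersion term lowers the barrier, counted from the reactant at its lowest located minimum, by 1.1 kcal/mol. And the other levels, in the order you already know? With B3LYP-D3(BJ)/def2-SVP as the reference, PBE0-D3(BJ)/def2-SVP//B3LYP-D3(BJ)/def2-SVP gives a barrier, counted from the reactant at its lowest located minimum, that is 3.4 kcal/mol higher, in electronic energy in the gas phase. Next, with B3LYP-D3(BJ)/def2-SVP as the reference, M06-2X/6-311+G(d,p)//B3LYP-D3(BJ)/def2-SVP gives a barrier, counted from the reactant at its lowest located minimum, that is 6.6 kcal/mol higher, in electronic energy in the gas phase. Then, with B3LYP-D3(BJ)/def2-SVP as the reference, ωB97X-D/def2-TZVP//B3LYP-D3(BJ)/def2-SVP gives a barrier, counted from the reactant at its lowest located minimum, that is 12.1 kcal/mol higher, in electronic energy in the gas phase. Finally, with B3LYP-D3(BJ)/def2-SVP as the reference, ωB97M-V/def2-TZVP//B3LYP-D3(BJ)/def2-SVP gives a barrier, counted from the reactant at its lowest located minimum, that is 12.0 kcal/mol higher, in electronic energy in the gas phase.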